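In `C/[N+:4]([CH2-:6])=[CH:3]/c1ccccc1.FC(F)(F)[C:8]#[CH:9]>>C[N:4]1[CH2:6][C:8](C(F)(F)F)=[CH:9][C@@H:3]1c1ccccc1`, the bonds to be made are C3-C9 and C6-C8, both between carbon atoms, and no bond drawn on the left is lost outright. The step drawn here, read from left to right, is a 1,3-dipolar cycloaddition of an azomethine ylide to an alkyne. The ylide is an open chain of three heavy atoms, C3, N4 and C6, with N4 at its centre. N4 carries the formal positive charge and, as its third substituent, a methyl group. C6 is a methylene end with two hydrogens and the formal negative charge. C3 is a methine carbon that bears one hydrogen and a phenyl ring, and the double bond of the drawing joins it to N4. The alkyne is terminal: C9 bears a hydrogen, C8 bears a trifluoromethyl group, and the triple bond joins the two. The labels fix which ends are paired: the methylene end C6 is joined to the carbon with the trifluoromethyl group, C8, and the carbon with the phenyl ring, C3, is joined to the carbon with the hydrogen, C9. Two bonds form. C3-N4 drops to a single bond, and C9-C8 drops to a double bond. Every atom of both partners stays in the one product, which is drawn with no formal charges. Its new feature is a five-membered ring of N4, C6, C8, C9 and C3, the phenyl ring being the one ring present on the left. C3 is now a stereocentre, drawn with one defined configuration and bearing its hydrogen and its phenyl ring. Barriers from the complex of the two partners, in electronic energy, in the gas phase, on geometries optimised at B3LYP-D3(BJ)/def2-SVP. Counted from the separated molecules this step's barrier at B3LYP/def2-SVP is 0.8 kcal/mol: the two first bind to a complex 2.2 kcal/mol below them, and it is from that complex that the climb to the saddle point starts; so the barriers here count from it. The depth of the complex is no sharp number here: in a double-zeta basis close partners borrow each other's basis functions, and that lowers both the complex and the transition state by a few kcal/mol against the separated molecules. From B3LYP/def2-SVP to B3LYP-D3(BJ)/def2-SVP this step's barrier goes from 3.0 kcal/mol to 1.7 kcal/mol: by -1.3 kcal/mol. Over 137 steps of the class, computed alike, that change has a median of -2.2 kcal/mol; its middle eight tenths run from -2.9 kcal/mol to -1.2 kcal/mol: this step lies inside that span. In eight of ten or more of these steps the class's median, added to the barrier at B3LYP/def2-SVP, gave the barrier at B3LYP-D3(BJ)/def2-SVP to within 1.0 kcal/mol: on a next step of the class computed alike allow for that much. This step's own sum, 0.8 kcal/mol, misses its barrier at B3LYP-D3(BJ)/def2-SVP by 0.9 kcal/mol: within the allowance; with nothing added the two barriers lie 1.3 kcal/mol apart; this step is itself among the 137 steps counted.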